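`CC(C)[C@@H:5]([CH:3]=[CH2:2])[N+:7](C)(C)[O-:1]`

What stays the same in both reactions is the reacting frame: a nitrogen N7, formally positive, carrying two methyl groups, the formally negative oxygen O1 and the carbon C5, with C5 joined to the vinyl carbons C3 and C2. The isopropyl member as drawn: `CC(C)[C@@H:5]([CH:3]=[CH2:2])[N+:7](C)(C)[O-:1]>>CC(C)/[CH:5]=[CH:3]\[CH2:2][O:1][N:7](C)C`. The other member starts from `[CH2:2]=[CH:3][C@H:5](c1ccccc1Cl)[N+:7](C)(C)[O-:1]` and ends as `C[N:7](C)[O:1][CH2:2]/[CH:3]=[CH:5]\c1ccccc1Cl`. In both, C2-O1 forms and C5-N7 breaks, while C3-C5 rises to a double bond and C2-C3 drops to a single bond. In both products O1 sits between C2 and N7, and neither product carries a formal charge.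

Only one thing differs: the group on C5, isopropyl in one member and 2-chlorophenyl in the other. C5 is itself a reacting atom: it loses its bond to N7 and ends up in the new double bond. The change therefore sits directly on an atom that loses a bond. What does the swap do to the barrier, and what differs at the transition state?

Energies now: unless something else is named, an energy here is an electronic energy at ωB97M-V/def2-TZVP on geometries from B3LYP-D3(BJ)/def2-SVP in the gas phase and a barrier is counted from the reactant at its lowest located minimum. For this pair, going from the isopropyl member to the 2-chlorophenyl member lowers the barrier in electronic energy above the reactant at its lowest located minimum at ωB97M-V/def2-TZVP//B3LYP-D3(BJ)/def2-SVP in the gas phase by 5.2 kcal/mol, from 25.3 kcal/mol to 20.1 kcal/mol. A second pair of barriers comes from the geometry calculation itself: the barrier in electronic energy above the reactant at its lowest located minimum at B3LYP-D3(BJ)/def2-SVP in the gas phase for the 2-chlorophenyl member, 10.2 kcal/mol, is lower than that for the isopropyl member, 15.0 kcal/mol.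

Over to the transition states, where by bond order is meant the Wiberg bond order in the IAO basis, by charge the IAO charge, at B3LYP-D3(BJ)/def2-SVP. The group stands on C5. Which of C5-N7 and C2-O1 is further along in each member? The calculation finds that at the transition state of the isopropyl member, C5-N7 is further along than C2-O1, and at the transition state of the 2-chlorophenyl member, C2-O1 is less advanced than C5-N7. How much of the bond change is done at that point? The mean share of their change in bond order that the two forming and breaking bonds have made at the transition state of the 2-chlorophenyl member, 27%, is smaller than that at the transition state of the isopropyl member, 40%, and the transition state is early in both members. How evenly do the two bonds share it? The synchronicity at the transition state of the 2-chlorophenyl member, 0.32, is smaller than that at the transition state of the isopropyl member, 0.56.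

Where does each step end? The reaction energy in electronic energy between the reactant and the product, each at its lowest located minimum at ωB97M-V/def2-TZVP//B3LYP-D3(BJ)/def2-SVP in the gas phase for the isopropyl member, -14.2 kcal/mol, is lower than that for the 2-chlorophenyl member, -12.9 kcal/mol.

Back to the reacting atoms, one charge at a time, starting with the carbon that carries the group: the charge on C5 at the transition state of the isopropyl member, -0.10 e, and that at the transition state of the 2-chlorophenyl member, -0.12 e, are about the same. Then the two atoms of the new bond: the charge on C2 at the transition state of the isopropyl member, -0.21 e, is more positive than that at the transition state of the 2-chlorophenyl member, -0.25 e, and the charge on O1 at the transition state of the 2-chlorophenyl member, -0.52 e, is more negative than that at the transition state of the isopropyl member, -0.49 e. The atom at the other end of the breaking bond is N7: the charge on N7 at the transition state of the 2-chlorophenyl member, 0.24 e, is more positive than that at the transition state of the isopropyl member, 0.18 e.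

Does the charge on N7 at the transition state go along with the barrier here?

In this pair the lower barrier in electronic energy above the reactant at its lowest located minimum at ωB97M-V/def2-TZVP//B3LYP-D3(BJ)/def2-SVP in the gas phase goes with the more positive charge on N7 at the transition state.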